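Before anything else, look at the groups on the reacting atoms in the step as drawn: `C[SiH:9](C)[C:8](c1ccc(C(F)(F)F)cc1)=[O:4]>>C[SiH:9](C)[O:4][C:8]c1ccc(C(F)(F)F)cc1`. As drawn, from left to right, this step is a 1,2-shift of silicon from carbon to oxygen in an acylsilane.

What do you see on the left? You see a carbonyl carbon, C8, double-bonded to O4 and carrying two further groups: a phenyl ring with a trifluoromethyl group in the para position, and a dimethylsilyl group attached through its silicon atom, Si9. What sits on that silicon? Si9 carries two methyl groups and one hydrogen, and its fourth bond runs to C8. The left side is one neutral molecule, and no atom in it is drawn with a formal charge.

And on the right? You again have one neutral molecule, built from the same atoms, and it is a siloxycarbene. O4 now stands between Si9 and C8, as the bridging atom of a silicon-oxygen-carbon chain.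

Which bonds are different? Count them by their labels. One bond forms and one breaks. Si9-O4 is the new bond, absent from the left side. Si9-C8 breaks, and the silicon has no bond to that carbon on the right. C8-O4 drops to a single bond. What does that do to C8? It is drawn on the right as a divalent carbon, with no atom taking the place of Si9.

Both reaction energies are taken between the reactant and the product, each at its lowest located minimum, the reactant side's energy being taken off the product side's; energies, geometries and harmonic frequencies alike come from B3LYP-D3(BJ)/def2-SVP, gas phase; in this class one molecule becomes another. This step's reaction energy: 30.6 kcal/mol in electronic energy, 29.9 kcal/mol with zero-point energy; the correction is -0.7 kcal/mol. Every vibration keeps some energy even at absolute zero, its zero-point energy; no molecule is gained or lost here, so the correction reflects stiffer or softer vibrations, not more or fewer of them. Whatever the class, over 14,077 computed steps in which one molecule becomes another, the largest with 26 non-hydrogen atoms, the corrections have their median at 0.0 kcal/mol; -0.9 kcal/mol to +1.8 kcal/mol holds four in five; without a class to go by, the estimate is the electronic reaction energy itself, give or take 1.8 kcal/mol. In this one class 105 steps are counted: median correction -0.7 kcal/mol, four fifths of them between -0.9 kcal/mol and -0.3 kcal/mol; this step's own correction lies inside that range. The reaction energy with zero-point energy of a further step of this class is estimated by its electronic reaction energy less 0.7 kcal/mol, the margin being 0.4 kcal/mol (how far that range reaches from its median); neither margin says how accurate a reaction energy is at this level: each measures the spread of the correction. On this step the coarser rule adds nothing: 30.6 kcal/mol against 29.9 kcal/mol computed, 0.7 kcal/mol apart, inside the coarser rule's margin of 1.8 kcal/mol. The class's rule on this step: 30.6 kcal/mol less 0.7 kcal/mol gives 29.9 kcal/mol, which is the computed value to the tenth; of the two the class's rule lands nearer.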